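`C=C[N:1]=[N+:5]=[N-:9].COC(=O)CC[C:2]#[CH:4]>>C=C[n:1]1[n:5][n:9][cH:4][c:2]1CCC(=O)OC`

`C=C[N:1]=[N+:5]=[N-:9].CC(=O)N(C)C[C:2]#[CH:4]>>C=C[n:1]1[n:5][n:9][cH:4][c:2]1CN(C)C(C)=O`

Each of the two reactions drawn here, read from left to right, is a 1,3-dipolar cycloaddition of an azide to an alkyne.

The azide is the same in the (methoxycarbonyl)methyl member and the acetyl(methyl)amino member: vinyl azide, a chain of three nitrogens, N1, N5 and N9, with a vinyl group on N1 and N9 at the open end. The partner in each member is a terminal alkyne whose triple bond joins C2 to C4; C4 bears a hydrogen, and C2 bears a methylene carbon. Two bonds form in both reactions, N1-C2 and N9-C4, and no bond is drawn as breaking. The one group that differs is bound to that methylene carbon, two bonds away from C2, and it stands on neither a reacting atom nor a neighbour of C4. In the (methoxycarbonyl)methyl member this group is a second methylene carrying a methyl ester; in the acetyl(methyl)amino member it is a nitrogen carrying a methyl and an acetyl group. Each product is a triazole, a five-membered ring of three nitrogens and two carbons. Around this ring run N1, N5, N9, C4 and C2: N1 bears the vinyl group, C2 bears the side chain, and C4 keeps its hydrogen.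

No lower barrier is named where the two lie within 1.0 kcal/mol; the numbers compared are barriers at B3LYP-D3(BJ)/def2-SVP in the gas phase; for either member a barrier is the height above the separated molecules; no structure is optimised anew for the other kind of energy: geometries and harmonic frequencies are those of B3LYP-D3(BJ)/def2-SVP; for the free energies every molecule counts as an ideal gas at 1 atm and 298.15 K; from two separated molecules a barrier in free energy also counts the free motion that is lost when the two move as one at the saddle point, which the electronic energy leaves out.

In electronic energy the calculation gives 12.6 kcal/mol for the (methoxycarbonyl)methyl member and 10.1 kcal/mol for the acetyl(methyl)amino member; the acetyl(methyl)amino member's is the lower by 2.5 kcal/mol.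

The (methoxycarbonyl)methyl member comes to a barrier of 26.1 kcal/mol in free energy, the acetyl(methyl)amino member to one of 22.3 kcal/mol; the acetyl(methyl)amino member's is the lower by 3.8 kcal/mol.

The barriers move by +13.5 kcal/mol for the (methoxycarbonyl)methyl member and by +12.2 kcal/mol for the acetyl(methyl)amino member between electronic energy and free energy; the gap between the two, counted as the acetyl(methyl)amino member's barrier less the (methoxycarbonyl)methyl member's, changes from -2.5 kcal/mol to -3.8 kcal/mol, by 1.3 kcal/mol.

With 420 pairs of 327 reactions of this class counted, by size, the median move is 12.5 kcal/mol for a barrier and 0.5 kcal/mol for a gap, and eight gaps of ten move by 1.0 kcal/mol or less; 226 of the pairs have a gap that is called in electronic energy: in free energy the order is kept in 165 of these, turned round in 3 and too close to call in 58; this pair is one of those counted.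

Should a further pair of this class come up, the gap in electronic energy carries over to free energy as it is, within 1.0 kcal/mol in eight cases of ten; a single barrier is another matter: its median move, 12.5 kcal/mol, is at least twice the gap's, 0.5 kcal/mol; these numbers are on the change of the kind of energy alone, not on how true the harmonic treatment is.

This pair's gap moves by 1.3 kcal/mol, beyond the allowance of 1.0 kcal/mol; and the order stands: the lower barrier is the acetyl(methyl)amino member's in electronic energy and in free energy.

How often such an estimate holds was counted on some computed cases of the class; for further cases it may hold less often.

With the geometries unchanged, a better level, ωB97M-V/def2-TZVP, gives electronic barriers of 19.7 kcal/mol for the (methoxycarbonyl)methyl member and 17.3 kcal/mol for the acetyl(methyl)amino member.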